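What does this step do to its two molecules, atom by atom?

Let us take it slowly, beginning with the groups at the reacting atoms in the drawing: `CC[N+:6](=[CH2:9])[O-:3].COC(=O)OC[C:4]#[CH:5]>>CC[N:6]1[CH2:9][CH:5]=[C:4](COC(=O)OC)[O:3]1`. The step drawn here, read from left to right, is a 1,3-dipolar cycloaddition of a nitrone to an alkyne.

The nitrone is `[CH2:9]=[N+:6]([O-:3])CC`. Its N6 bears an ethyl group and a formal positive charge, O3 on that nitrogen bears a formal negative charge, and C9 is a methylene end, double-bonded to N6. The alkyne is `[CH:5]#[C:4]COC(=O)OC`. Its C5 is the terminal carbon, with one hydrogen, and C4 carries a methylene group whose oxygen leads on to a methyl carbonate group. On the other side of the arrow stands one neutral molecule, `CC[N:6]1[CH2:9][CH:5]=[C:4](COC(=O)OC)[O:3]1`, with a ring of five atoms that holds N6, C9, C5, C4 and O3. Two bonds are new there: C9-C5 forms and O3-C4 forms. No bond between the labelled atoms is gone altogether. C9-N6 drops to a single bond, and C5-C4, a triple bond in the alkyne, is a double bond in the ring.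

Each reaction energy is taken between the separate, relaxed molecules of the two sides; both levels are run on one set of geometries, from B3LYP-D3(BJ)/def2-SVP; the energies are electronic, in the gas phase. From B3LYP/def2-SVP to B3LYP-D3(BJ)/def2-SVP this step's reaction energy goes from -45.7 kcal/mol to -53.1 kcal/mol, a shift of -7.4 kcal/mol. For this class (416 counted steps), shifts run from -8.7 kcal/mol to -5.4 kcal/mol in eight cases of ten, with a median of -6.9 kcal/mol; this step, one of those counted, lies inside that span. As to a further step of the class, take 6.9 kcal/mol off the value at B3LYP/def2-SVP, and the result estimates its reaction energy at B3LYP-D3(BJ)/def2-SVP, give or take 1.8 kcal/mol (how far the span above reaches from its median); the margin is on the shift between the two levels alone, not on how accurate either level is. Worked on this step, -45.7 kcal/mol less 6.9 kcal/mol makes -52.6 kcal/mol, where B3LYP-D3(BJ)/def2-SVP gives -53.1 kcal/mol; 0.5 kcal/mol apart, inside the margin.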